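I start with the drawing. The nitrone is `C/[N+:3]([O-:7])=[CH:6]/C1CC1`. N3 carries a methyl group and a formal positive charge. O7 sits on N3 with a formal negative charge. C6 is double-bonded to N3 and bears one hydrogen and a cyclopropyl group. The alkene is `C[C:2](C(F)F)=[CH2:5]`. C2 carries a methyl group and a difluoromethyl group. C5 is a bare methylene end.

Now the fork. Two bonds must form on any path. Either O7 takes C2 and C6 takes C5, or O7 takes C5 and C6 takes C2. I call the one pairing the substituted carbon at oxygen, drawn `C/[N+:3]([O-:7])=[CH:6]/C1CC1.C[C:2](C(F)F)=[CH2:5]>>C[N:3]1[O:7][C@:2](C)(C(F)F)[CH2:5][C@@H:6]1C1CC1`. I call the other the substituted carbon at carbon, drawn `C/[N+:3]([O-:7])=[CH:6]/C1CC1.C[C:2](C(F)F)=[CH2:5]>>C[N:3]1[O:7][CH2:5][C@:2](C)(C(F)F)[C@H:6]1C1CC1`. Each pairing comes in two shapes, endo and exo, named by the methyl group on C2. That makes four paths. C6-N3 drops to a single bond. C2-C5 drops to a single bond. The product carries a ring of five atoms.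

What can be guessed from the structures alone? One would expect C6 to take the bare C5 and the small O7 to take C2. The forecaster reasoned that this would keep the cyclopropyl group away from the groups on C2. It thought that the difluoromethyl group would polarise the alkene only mildly. The forecaster expected that both substituted carbon at oxygen paths would have barriers below both substituted carbon at carbon paths. The forecaster expected that the endo substituted carbon at carbon path would press the cyclopropyl group against the groups on C2. It reasoned that this path would have the highest barrier of the four, and that the exo substituted carbon at carbon path would sit somewhat below it. The forecaster reasoned that the two substituted carbon at oxygen paths would lie close together. It mistakenly judged that the exo one would keep the difluoromethyl group away from the methyl group on N3, though in that shape it is the methyl group on C2 that points away, and on that premise it expected this path to give the lowest barrier of the four.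

Unless something else is named, an energy here is an electronic energy at ωB97M-V/def2-TZVP on geometries from B3LYP-D3(BJ)/def2-SVP in the gas phase and a barrier is counted from the separated molecules. Now the four barriers in the calculation. The blind forecast that the barriers would rise in the order the exo substituted carbon at oxygen path, the endo substituted carbon at oxygen path, the exo substituted carbon at carbon path and the endo substituted carbon at carbon path holds as far as the calculation tells them apart: in rising order of the barrier in electronic energy above the separated molecules at ωB97M-V/def2-TZVP//B3LYP-D3(BJ)/def2-SVP in the gas phase: the exo substituted carbon at oxygen path, 11.4 kcal/mol; the endo substituted carbon at oxygen path, 12.5 kcal/mol; the exo substituted carbon at carbon path, 15.9 kcal/mol, and the endo substituted carbon at carbon path, 16.5 kcal/mol, about the same.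

How far have the bonds come at each saddle point? By bond order is meant the Wiberg bond order in the IAO basis, at B3LYP-D3(BJ)/def2-SVP.

I take the exo substituted carbon at oxygen path now. Its saddle point shows 2.13 Å for C6-C5 and 2.13 Å for O7-C2 at the transition state of the exo substituted carbon at oxygen path. C6-C5 stands at 44% of its change in bond order, and O7-C2 stands at 34% of its change in bond order. The transition state of the exo substituted carbon at oxygen path is early.

Next I turn to the endo substituted carbon at oxygen path. The optimised structure has 2.16 Å for C6-C5 and 2.12 Å for O7-C2 at the transition state of the endo substituted carbon at oxygen path. C6-C5 stands at 43% of its change in bond order, and O7-C2 stands at 35% of its change in bond order. The transition state of the endo substituted carbon at oxygen path is early.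

Now the other pairing of atoms, with the exo substituted carbon at carbon path. Here I read 2.25 Å for C6-C2 and 2.00 Å for O7-C5 at the transition state of the exo substituted carbon at carbon path. C6-C2 stands at 38% of its change in bond order, and O7-C5 stands at 44% of its change in bond order. The transition state of the exo substituted carbon at carbon path is central.

The endo substituted carbon at carbon path remains. It has 2.22 Å for C6-C2 and 2.01 Å for O7-C5 at the transition state of the endo substituted carbon at carbon path. C6-C2 stands at 40% of its change in bond order, and O7-C5 stands at 44% of its change in bond order. O7-C5 and C6-C2 are about equally far along at the transition state of the endo substituted carbon at carbon path. The transition state of the endo substituted carbon at carbon path is central.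

I set the two oxygen paths side by side. The exo substituted carbon at oxygen path is favoured over the endo substituted carbon at oxygen path, of the paths computed. Between those two, the barrier in electronic energy above the separated molecules at ωB97M-V/def2-TZVP//B3LYP-D3(BJ)/def2-SVP in the gas phase of the endo substituted carbon at oxygen path lies 1.1 kcal/mol above that of the exo substituted carbon at oxygen path. Across the two pairings of atoms, the barrier in electronic energy above the separated molecules at ωB97M-V/def2-TZVP//B3LYP-D3(BJ)/def2-SVP in the gas phase of the exo substituted carbon at carbon path lies 4.5 kcal/mol above that of the exo substituted carbon at oxygen path. I commit to one more comparison of that kind: the barrier in electronic energy above the separated molecules at ωB97M-V/def2-TZVP//B3LYP-D3(BJ)/def2-SVP in the gas phase of the endo substituted carbon at carbon path lies 5.1 kcal/mol above that of the exo substituted carbon at oxygen path.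

Now the products. In rising order of the reaction energy in electronic energy between the separate, relaxed molecules of the two sides at ωB97M-V/def2-TZVP//B3LYP-D3(BJ)/def2-SVP in the gas phase: the endo substituted carbon at oxygen path, -37.5 kcal/mol, and the exo substituted carbon at oxygen path, -36.9 kcal/mol, about the same; the exo substituted carbon at carbon path, -34.0 kcal/mol; the endo substituted carbon at carbon path, -31.3 kcal/mol.

Does the reaction energy go along with the barrier here?

Among the four paths, in every pair that differs in both, the lower barrier in electronic energy above the separated molecules at ωB97M-V/def2-TZVP//B3LYP-D3(BJ)/def2-SVP in the gas phase goes with the lower reaction energy between the separate, relaxed molecules of the two sides; in one further pair the barrier differs though the reaction energy does not.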